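`C/[N+:6]([CH2-:10])=[CH:3]/[C:7](C)=[O:4].c1coc([C:2]#[CH:1])n1`

Lay the two reactions side by side and you will find one change: the group on C3 is an acetyl group in one member and a methyl group in the other. Here is the acetyl member, `C/[N+:6]([CH2-:10])=[CH:3]/[C:7](C)=[O:4].c1coc([C:2]#[CH:1])n1>>C[N:6]1[CH2:10][C:2](c2ncco2)=[CH:1][C@@H:3]1[C:7](C)=[O:4]`, and here is the methyl member, `C/[N+:6]([CH2-:10])=[CH:3]/C.c1coc([C:2]#[CH:1])n1>>C[N:6]1[CH2:10][C:2](c2ncco2)=[CH:1][C@@H:3]1C`. Both take the same partner, `C#Cc1ncco1`.

What can you read off the drawings? In each, N6 stands between C3 and C10, with a formal positive charge on N6 and a formal negative charge on C10, and C3 is double-bonded to N6. In the partner, C1 and C2 are the two carbons of the triple bond, and C2 carries the ring. Two bonds form: C3-C1 at one end of the chain and C10-C2 at the other, and the product holds a new ring of five atoms with N6 in it.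

Where does the change sit relative to all this? Directly on a reacting atom: C3 gains a bond, and the group stands on C3. C10, the other atom that gains a bond, lies across N6 from it.

That leaves you three questions. What does the change do to the barrier? Does C3-C1 respond, or C10-C2, or both? What happens to the charges on C3 and C10?

Start with the barrier. For what comes next, unless something else is named, an energy here is an electronic energy at ωB97M-V/def2-TZVP on geometries from B3LYP-D3(BJ)/def2-SVP in the gas phase and a barrier is counted from the separated molecules. In the calculation, going from the acetyl member to the methyl member lowers the barrier in electronic energy above the separated molecules at ωB97M-V/def2-TZVP//B3LYP-D3(BJ)/def2-SVP in the gas phase by 5.6 kcal/mol, from 3.5 kcal/mol to -2.1 kcal/mol. How do the two barriers stand with the method used for the geometries? The barrier in electronic energy above the separated molecules at B3LYP-D3(BJ)/def2-SVP in the gas phase for the acetyl member, 0.6 kcal/mol, is higher than that for the methyl member, -5.5 kcal/mol.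

Now open the two transition states, and keep in mind that charges are IAO charges and bond orders are Wiberg bond orders in the IAO basis, at B3LYP-D3(BJ)/def2-SVP. The group sits on C3. The bond to ask about next is C3-C1. How does it compare across the pair? The two members are about the same in the C3-C1 distance, the charge on C1 and the charge on C2, all at the transition state.

Then take the bond at the other end, C10-C2. How long is it in each member? C10-C2 at the transition state of the methyl member, 2.69 Å, is longer than that bond at the transition state of the acetyl member, 2.42 Å. Now set each member's two bonds beside each other: C3-C1 at the transition state of the acetyl member, 2.36 Å, is shorter than C10-C2, 2.42 Å, and at the transition state of the acetyl member, C3-C1 and C10-C2 are about equally far along. Turn to the other pair: C10-C2 at the transition state of the methyl member, 2.69 Å, is longer than C3-C1, 2.37 Å. Along the path, the transition state is early in both members.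

Where does each member end up? The reaction energy in electronic energy between the separate, relaxed molecules of the two sides at ωB97M-V/def2-TZVP//B3LYP-D3(BJ)/def2-SVP in the gas phase for the acetyl member, -77.4 kcal/mol, is higher than that for the methyl member, -91.8 kcal/mol.

Back at the transition states, what charge sits on C3? The charge on C3 at the transition state of the methyl member, -0.12 e, is more positive than that at the transition state of the acetyl member, -0.18 e. And on C10? The charge on C10 at the transition state of the acetyl member, -0.20 e, is more positive than that at the transition state of the methyl member, -0.30 e.

Does the charge on C10 go along with the barrier in this pair?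

In this pair the lower barrier in electronic energy above the separated molecules at ωB97M-V/def2-TZVP//B3LYP-D3(BJ)/def2-SVP in the gas phase goes with the more negative charge on C10 at the transition state.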